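Let us begin with what the forecaster could see: the structures, the list of bonds that change, the level, the medium and the question asked. What it could not see is any number from the calculation, so it had no length, no bond order and no energy to lean on. We put the same step on the board, with the labels that we will use throughout: `N#Cc1ccc([C:4]2=[CH:2][CH2:7][N:9]=[N:6][CH2:8]2)cc1>>N#Cc1ccc([C:4]([CH:2]=[CH2:7])=[CH2:8])cc1.[N:9]#[N:6]`. As drawn, from left to right, this step is a retro-Diels-Alder loss of dinitrogen from a 3,6-dihydropyridazine to a diene.

Let us read the drawing atom by atom. The ring has six atoms, and going around it we meet C4, C2, C7, N9, N6 and C8. C4 carries the aryl ring, with its cyano group in the para position, and C4 is joined to C2 by a double bond. N9 and N6 share the other double bond of the ring. C7 and C8 are the two methylene carbons, and each holds one of the nitrogens. On the right of the arrow, C7-N9 and C8-N6 are gone and N6-N9 rises to a triple bond. C7-C2 and C4-C8 each rise to a double bond, and C2-C4 drops to a single bond.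

Now the reasoning from those structures. The forecaster reasoned that the step should be strongly exergonic, with dinitrogen leaving and a diene conjugated with the aryl ring forming. It reasoned that a step of that kind should have a transition state resembling the reactant, so that state would be early. The two breaking bonds should then be stretched but not yet far from their normal lengths. The forecaster expected C8-N6 to be a little longer than C7-N9 at the transition state. It reasoned, mistakenly, that C8-N6 could pass developing radical or charge character through C4 into the aryl system; C4 would be the middle carbon of an allyl unit, so such character on C8 would spread to C2 and not into the aryl ring. The forecaster reasoned that the cyano group would make the aryl ring a better acceptor and should lower the barrier. It thought that losing dinitrogen from a ring like this should be easy.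

That is as far as the structures go. We now open the calculation and take the questions in turn: the geometry at the saddle point, then its bonds and charges, and the energies at the end.

We start from the intact ring, where the calculation has C7-N9 at 1.51 Å at the reactant end of the path and C8-N6 at 1.50 Å. Is the structure we climb to a genuine saddle point? It has a single imaginary frequency of 533i cm-1, and of the stretching of the two breaking bonds in the imaginary mode, C7-N9 makes up 54%. The optimised saddle point has C7-N9 at 1.89 Å at the transition state. The forecast of 2.05 Å for C7-N9 came out 0.16 Å too long. On the other side of the ring we find C8-N6 at 1.78 Å. The forecast of 2.12 Å for C8-N6 came out 0.34 Å too long. Setting the two side by side on the board, C8-N6 at the transition state, 1.78 Å, is shorter than C7-N9, 1.89 Å. The forecast that C8-N6 would be the longer of the two does not hold.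

Lengths are one view of the ring; bond orders are another. For the bond orders and charges on the board, charges are IAO charges and bond orders are Wiberg bond orders in the IAO basis, at B3LYP-D3(BJ)/def2-SVP. The two bonds on their way out show C7-N9 with a bond order of 0.55 at the transition state and C8-N6 with a bond order of 0.62. Around the carbon part of the ring we write C7-C2 with a bond order of 1.33, C4-C8 with a bond order of 1.23 and C2-C4 with a bond order of 1.49. Between the nitrogens stands N6-N9 with a bond order of 2.36. Each nitrogen gets its charge written beside its starting value: a charge of -0.09 e on N6 at the reactant end of the path and a charge of -0.05 e on N6 at the transition state. The partner atom has a charge of -0.09 e on N9 at the reactant end of the path and a charge of -0.06 e on N9 at the transition state.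

How far along is the saddle point? C7-N9 stands at 42% of its change in bond order, and C8-N6 stands at 35% of its change in bond order. The two breaking bonds have made 39% of their change in bond order on average. The pair of breaking bonds has a synchronicity of 0.90 at the transition state. The blind forecast that the transition state would be early holds: this is an early transition state.

Energies come last on our board. Energies are given in free energy (harmonic, 1 M) at ωB97M-V/def2-TZVP//B3LYP-D3(BJ)/def2-SVP in the gas phase, unless something else is named, and a barrier is counted from the minimum at the reactant end of the path. Between the two ends of the path the calculation has a reaction energy of -45.1 kcal/mol in free energy (harmonic, 1 M) between the minima at the two ends of the path at ωB97M-V/def2-TZVP//B3LYP-D3(BJ)/def2-SVP in the gas phase. How high is the climb from the intact ring to the saddle point? Keeping the structures of the saddle point and of the minima on both sides as B3LYP-D3(BJ)/def2-SVP gave them, the barrier in free energy (harmonic, 1 M) above the minimum at the reactant end of the path in the gas phase is 7.8 kcal/mol at B3LYP-D3(BJ)/def2-SVP, 7.0 kcal/mol at B3LYP-D3(BJ)/6-31G(d), 9.6 kcal/mol at M06-2X/6-311+G(d,p), 11.5 kcal/mol at ωB97X-D/def2-TZVP and 10.7 kcal/mol at ωB97M-V/def2-TZVP. The blind forecast of 23.0 kcal/mol for the barrier in free energy (harmonic, 1 M) above the minimum at the reactant end of the path at ωB97M-V/def2-TZVP//B3LYP-D3(BJ)/def2-SVP in the gas phase came out 12.3 kcal/mol too high.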